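`N[C:4]1([C:7](O)=[O:1])C[CH:3]1[CH3:6]`

Let us list the bonds before anything else. O1-H6 forms. C6-H6 breaks, and C4-C3 breaks as well. That is one new bond and two broken ones, and you can read them straight off the labelled reaction `N[C:4]1([C:7](O)=[O:1])C[CH:3]1[CH3:6]>>N[C:4](C[CH:3]=[CH2:6])=[C:7](O)[OH:1]`.

Look at the starting acid `[CH3:6][CH:3]1C[C:4]1(N)[C:7](=[O:1])O`. C4 and C3 are two corners of a three-membered carbon ring. C4 carries the amino group and the carboxyl carbon C7, while C3 carries the methyl carbon C6. What does H6 do? It leaves the methyl group and ends on the carbonyl oxygen O1. With the ring bond opened, C3-C6 rises to a double bond, C7-C4 rises to a double bond, and C7-O1 drops to a single bond. The product `[CH2:6]=[CH:3]C[C:4](N)=[C:7](O)[OH:1]` is an open chain with a vinyl end and two hydroxyl groups on C7.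

Which atoms take part at the saddle point? Follow them round: O1, C7, C4, C3, C6, H6. There the reacting atoms form a ring of six.

Now you need an energy, and an energy needs a convention. Here the level is B3LYP-D3(BJ)/def2-SVP in the gas phase and the energies are given in electronic energy, unless something else is named; a barrier is counted from the minimum at the reactant end of the path. The saddle point and the minima on both sides of it were optimised there; every other level is a single point on those structures.

Two questions stay open. What does the dispersion term do to this barrier? And what does the barrier become when you go to a different level by name?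

Take the dispersion term as your starting question: at B3LYP-D3(BJ)/def2-SVP, in electronic energy, the D3(BJ) dispersion term lowers the barrier, counted from the minimum at the reactant end of the path, by 1.9 kcal/mol.

Next comes the change of level, where in electronic energy in the gas phase, the change from B3LYP-D3(BJ)/def2-SVP to ωB97M-V/def2-TZVP//B3LYP-D3(BJ)/def2-SVP raises the barrier, counted from the minimum at the reactant end of the path, by 4.7 kcal/mol.

How high, then, is the barrier at each of the three levels? In the calculation, the barrier in electronic energy above the minimum at the reactant end of the path in the gas phase, always with the saddle point and the minima on both sides as optimised at B3LYP-D3(BJ)/def2-SVP, comes to 68.3 kcal/mol at B3LYP-D3(BJ)/def2-SVP, 70.2 kcal/mol at B3LYP/def2-SVP and 73.1 kcal/mol at ωB97M-V/def2-TZVP.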